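`Fc1ccccc1[C:4]#[N+:7][S-:3].C[C:2]#[C:1]CO>>C[c:2]1[s:3][n:7][c:4](-c2ccccc2F)[c:1]1CO`

`Fc1ccccc1[C:4]#[N+:7][S-:3].CO[C:1]#[C:2]C>>CO[c:1]1[c:4](-c2ccccc2F)[n:7][s:3][c:2]1C`

As drawn, from left to right, either reaction is a 1,3-dipolar cycloaddition of a nitrile sulfide to an alkyne.

The single change between the two structures lies on C1 of the alkyne: the hydroxymethyl member carries a hydroxymethyl group there, and the methoxy member carries a methoxy group. In the hydroxymethyl member a methylene carbon is the atom bonded to C1, and the alkyne is a propargylic alcohol. In the methoxy member an oxygen is the atom bonded to C1, and the alkyne is an ynol ether. All else is common to both reactions. The nitrile sulfide has C4 triply bonded to N7, a formal positive charge on N7 and a formal negative charge on S3, and C4 carries a phenyl ring with fluorine ortho to the point of attachment. The triple bond of the alkyne joins C1 to C2, and C2 carries a methyl group. As drawn, no bond breaks. Two bonds form, C4-C1 and S3-C2, joining the two ends of the nitrile sulfide to the two alkyne carbons. The varied group therefore sits directly on a reacting atom, C1, which gains a bond. Each product is an isothiazole, a five-membered ring with sulfur and nitrogen adjacent. Its ring runs S3, N7, C4, C1, C2; the fluorophenyl ring stands on C4, the methyl group on C2, and the varied group on C1.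

A barrier means, for both members, the height above the separated molecules; every barrier below is an electronic energy in the gas phase; one set of geometries, from B3LYP-D3(BJ)/def2-SVP, serves both levels; gaps of 1.0 kcal/mol or less are left uncalled. At B3LYP-D3(BJ)/def2-SVP the calculation gives 8.2 kcal/mol for the hydroxymethyl member and 9.6 kcal/mol for the methoxy member: the hydroxymethyl member has the lower barrier, by 1.4 kcal/mol. The hydroxymethyl member's barrier stands at 12.2 kcal/mol and the methoxy member's at 13.4 kcal/mol at ωB97M-V/def2-TZVP: the two lie 1.2 kcal/mol apart, and the hydroxymethyl member has the lower barrier. Between B3LYP-D3(BJ)/def2-SVP and ωB97M-V/def2-TZVP the two barriers move by +4.0 kcal/mol (the hydroxymethyl member) and +3.8 kcal/mol (the methoxy member): the gap (the methoxy member's barrier less the hydroxymethyl member's) goes from +1.4 kcal/mol to +1.2 kcal/mol and so moves by 0.2 kcal/mol. Taking the counted pairs of the class together, 312 pairs of 247 reactions, a single barrier moves by a median of 3.8 kcal/mol, the gap of a pair by a median of 0.3 kcal/mol, signs left aside; eight of ten gaps stay within 0.7 kcal/mol; among the 99 pairs with a called gap at B3LYP-D3(BJ)/def2-SVP the order is the same at ωB97M-V/def2-TZVP for 84, the other way round for none and too close to call for 15; this pair is among those counted. When a further pair of the class is taken up, what the gap is at B3LYP-D3(BJ)/def2-SVP serves as the estimate at ωB97M-V/def2-TZVP, and eight of ten stay within 0.7 kcal/mol of that; the barriers themselves move at least twice as far: 3.8 kcal/mol in the median against 0.3 kcal/mol; none of these numbers says how accurate either level is. This pair's gap moves by 0.2 kcal/mol, within the allowance of 0.7 kcal/mol; the pair's order holds: the hydroxymethyl member has the lower barrier at B3LYP-D3(BJ)/def2-SVP and at ωB97M-V/def2-TZVP.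

How often such an estimate holds was counted on some computed cases of the class; for further cases it may hold less often.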